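What happens to this enol ester when its acetyl group changes oxygens, and how high is the barrier?

Start with the groups on and next to the reacting atoms, as drawn in `COC/[C:6](=[CH:2]/[O:1][C:3](C)=O)[C:5](C)=[O:8]>>COC/[C:6]([CH:2]=[O:1])=[C:5](\C)[O:8][C:3](C)=O`.

As drawn, from left to right, this step is a 1,5-shift of an acyl group between the two oxygens of an enol ester of a 1,3-dicarbonyl compound.

On the left side, C6 bears a methoxymethyl group and is joined by a double bond to C2, a carbon with one hydrogen. C2 carries O1, and O1 carries the acetyl group, whose carbonyl carbon is C3. Besides O1, C3 holds a methyl group and its own carbonyl oxygen. The third neighbour of C6 is C5, the carbonyl carbon of a ketone: C5 holds a methyl group and is joined to O8 by a double bond. The chain O1, C2, C6, C5, O8 therefore links the ester oxygen O1 to the ketone oxygen O8, and neither end of it carries a formal charge.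

Now the bonds. One bond forms and one breaks: O8-C3 forms, and O1-C3 breaks. The other four changes are changes of order along the chain. C2-O1 rises to a double bond, and C6-C2 drops to a single bond. C5-C6 rises to a double bond, and O8-C5 drops to a single bond. C3 keeps its methyl group and its carbonyl oxygen, the hydrogen stays on C2, and no bond within the methoxymethyl group changes.

The product, `COC/[C:6]([CH:2]=[O:1])=[C:5](\C)[O:8][C:3](C)=O`, is an isomer of the reactant. What is new in it is an aldehyde group at C2 and an acetyl group on O8, with C5 now an enol carbon.

In this class one molecule passes through the saddle point; level, geometries and harmonic frequencies: B3LYP-D3(BJ)/def2-SVP, gas phase; both barriers count from the reactant at its lowest located minimum.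

The energy that vibrations keep at absolute zero, the zero-point energy, differs between starting point and saddle point: that difference is added.

The barrier goes from 16.0 kcal/mol in electronic energy to 15.7 kcal/mol with zero-point energy: by -0.3 kcal/mol.

Four in five of 213 counted reactions of the class show a correction from -0.9 kcal/mol to -0.3 kcal/mol, median -0.5 kcal/mol.

Taking 0.5 kcal/mol off the electronic barrier of each of these reactions gave the one with zero-point energy to within 0.4 kcal/mol in at least four cases in five: the margin to keep.

16.0 kcal/mol less 0.5 kcal/mol leaves 15.5 kcal/mol; computed: 15.7 kcal/mol; the gap, 0.2 kcal/mol, lies inside the margin.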